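`[H]/N=[CH:2]/[C:4](C)=[C:5](/N)[NH:8]C`

What is the barrier of this step, and what margin belongs to a further step of its class? The ring of atoms in which the bonds change has four members at the saddle point, N8, C2, C4 and C5, and the step as drawn is `[H]/N=[CH:2]/[C:4](C)=[C:5](/N)[NH:8]C>>[H]/N=[CH:2]/[NH:8]C.C[C:4]#[C:5]N`. Sorted by what happens to the bonds, this step stands with steps that start from one molecule, from a public data set, recomputed at one level, in which likewise a carbon-nitrogen bond forms, a carbon-carbon bond breaks, a carbon-nitrogen bond breaks and a carbon-carbon double bond becomes a triple bond. Membership goes by the changing bonds and by which of them share an atom, not by what else the molecule bears; the largest member has 10 non-hydrogen atoms. The reactant is one open chain. C4 and C5 are joined by a double bond. C2 bears one hydrogen and a doubly bound nitrogen that carries a hydrogen of its own, and C2 is bound to C4, which also bears a methyl group. C5 bears an amino group and N8, and N8 carries one hydrogen and a methyl group. Between the four ring members the N8-C2 bond forms, the C4-C2 bond breaks, the N8-C5 bond breaks and C5-C4 rises to a triple bond. One molecule gives two. In one product C2 bears N8 where it bore C4. In the other, C4 bears the methyl group and C5 the amino group, on either end of the new triple bond. Both barriers count from the minimum at the reactant end of the path, at B3LYP-D3(BJ)/def2-SVP in the gas phase, with geometries and harmonic frequencies of that level; in this class one molecule passes through the saddle point. The zero-point energy is the vibrational energy left at absolute zero; the saddle point's share less the starting point's is added to the electronic barrier. For this step the calculation gives 98.6 kcal/mol in electronic energy and 95.8 kcal/mol with zero-point energy: its correction is -2.8 kcal/mol. Four in five of 50 counted steps of the class show a correction from -3.8 kcal/mol to -2.2 kcal/mol, median -2.8 kcal/mol; this step's correction lies inside that range. With 2.8 kcal/mol taken off, the electronic barrier met the barrier with zero-point energy within 1.0 kcal/mol in at least four of five counted steps; the same serves for a further step of the class. For this step the median correction gives 95.8 kcal/mol, the computed barrier 95.8 kcal/mol: a gap of 0.0 kcal/mol, inside the margin.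

How often such an estimate holds was counted on some computed cases of the class; for further cases it may hold less often.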